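The forecaster could see the structures and nothing of the calculation: no energy, no length, no bond order. The step as drawn is `COC(=O)[C:9]1=[C:3](C(F)F)[C@H:6]2O[C@@H:1]1[CH:5]=[CH:4]2>>COC(=O)[C:9]#[C:3]C(F)F.o1[cH:6][cH:4][cH:5][cH:1]1`.

As drawn, from left to right, this step is a retro-Diels-Alder loss of an alkyne from a 7-oxanorbornadiene to a furan.

What do the structures show? In the reactant, C9 carries the ester group and C3 carries the difluoromethyl group, and these two carbons are joined by a double bond. C3 is tied to the bridgehead C6, C9 is tied to the bridgehead C1, and an oxygen bridges C6 and C1. C4 and C5 share the other double bond of the skeleton. Two bonds break, C6-C3 and C1-C9, and the products are `COC(=O)C#CC(F)F` and `c1ccoc1`.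

How high should the barrier be? The forecaster reasoned that both breaking bonds would have to stretch considerably before the furan ring and the triple bond began to pay back. It judged that this stretching would fix the height of the barrier.

Which bond should stretch further? The forecaster reasoned that the ester group could delocalize developing negative character at C9 as C1-C9 loosened. It thought that the difluoromethyl group on C3 would conjugate less effectively. It concluded that C1-C9 should be the more advanced of the two, stretched beyond C6-C3 at the transition state.

Where on the path should the saddle point lie? The forecaster assumed a modest overall energy change, and it concluded from this that the transition state would be central.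

Now the energies. What follows is electronic energy at ωB97X-D/def2-TZVP on geometries from B3LYP-D3(BJ)/def2-SVP in the gas phase, with each barrier counted from the minimum at the reactant end of the path, wherever nothing else is named. Across the whole step one finds a reaction energy of 19.9 kcal/mol in electronic energy between the minima at the two ends of the path at ωB97X-D/def2-TZVP//B3LYP-D3(BJ)/def2-SVP in the gas phase. At this level, that is a larger energy change than the modest one the forecaster assumed. For the climb to the saddle point the calculation has a barrier that comes to 41.1 kcal/mol in electronic energy above the minimum at the reactant end of the path at ωB97X-D/def2-TZVP//B3LYP-D3(BJ)/def2-SVP in the gas phase. The blind forecast of 27.0 kcal/mol for the barrier in electronic energy above the minimum at the reactant end of the path at ωB97X-D/def2-TZVP//B3LYP-D3(BJ)/def2-SVP in the gas phase was 14.1 kcal/mol too low.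

What does the saddle point look like? The structure there has a single imaginary frequency of 394i cm-1. C6-C3 makes up 68% of the stretching of the two breaking bonds in the imaginary mode, and C1-C9 makes up 32% of the stretching of the two breaking bonds in the imaginary mode.

How long is each breaking bond? The optimised structures show C6-C3 measuring 1.55 Å at the reactant end of the path and C6-C3 measuring 1.91 Å at the transition state. The forecast of 2.15 Å for C6-C3 was 0.24 Å too long. The other breaking bond appears in the same two structures, with C1-C9 measuring 1.55 Å at the reactant end of the path and C1-C9 measuring 2.41 Å at the transition state. The forecast of 2.25 Å for C1-C9 was 0.16 Å too short.

How far has the electronic change gone at this point? By bond order is meant the Wiberg bond order in the IAO basis, by charge the IAO charge, at B3LYP-D3(BJ)/def2-SVP. The two breaking bonds stand at a bond order of 0.51 for C6-C3 at the transition state and a bond order of 0.27 for C1-C9. In the ring that ends as furan, the computed structure has a bond order of 1.24 for C6-C4 and a bond order of 1.35 for C5-C1, with a bond order of 1.54 for C4-C5 between them. The pair of carbons that ends in the alkyne shows a bond order of 2.25 for C9-C3.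

C6-C3 has covered 47% of the way to its product bond order, and C1-C9 has covered 73% of the way to its product bond order. On average the two breaking bonds stand at 60% of their change in bond order, and the two bonds have a synchronicity of 0.79 at the transition state. The blind forecast that the transition state would be central holds: the saddle point is central.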